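`C[S:3]Cc1ccc(F)cc1.C#C[CH2:7][Br:4]`

What sits on the reacting atoms, taken strictly from the drawing? S3 carries a methyl group and a benzyl group, and the benzyl ring bears a fluorine para to its methylene. C7 is a methylene carbon between Br4 and an ethynyl group. The two partners and what they give, as drawn: `C[S:3]Cc1ccc(F)cc1.C#C[CH2:7][Br:4]>>C#C[CH2:7][S@@+:3](C)Cc1ccc(F)cc1.[Br-:4]`. The step drawn here, read from left to right, is a bimolecular alkylation of a sulfide by an alkyl halide to a sulfonium salt.

Which bonds are at stake? S3-C7 forms and C7-Br4 breaks. The triple bond stands on both sides of the arrow, and the fluorine stays on its ring. Two neutral partners become a cation with its positive formal charge on S3 and a bromide anion.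

What might one foresee from the structures alone? The forecaster reasoned that the two bond changes would be coupled through a single transition state, so the path should run in one stage. The forecaster reasoned that C7-Br4 would lengthen in response to the sulfur, so that it would change before S3-C7. The forecaster judged that the transition state would be central. It argued that the alkyne next to C7 would activate that carbon, and it thought the sulfur should be an ordinary nucleophile. The forecaster inferred a figure for the barrier from these features and the polar medium.

Now to the calculation: barriers are counted from the complex of the two partners; unless something else is named they are given in electronic energy, in a conductor-like polarizable continuum model of acetonitrile, at B3LYP-D3(BJ)/ma-def2-SVP (with p functions on hydrogen); the geometries were optimised in that medium too. Bond orders are Wiberg bond orders in the IAO basis and charges are IAO charges.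

How far is S3 from C7 near the start of the stretch, and how long is C7-Br4 there? 2% into the stretch of the path in which the bonds change, the electronic energy at B3LYP-D3(BJ)/ma-def2-SVP (with p functions on hydrogen) in a conductor-like polarizable continuum model of acetonitrile stands at 4.3 kcal/mol above the complex of the two partners; S3-C7 is 3.01 Å long (bond order 0.04), C7-Br4 is 2.09 Å long (0.86).

Where on that stretch does the transition state lie? The transition state lies at 49% of the stretch of the path in which the bonds change. The blind forecast that the transition state would be central holds: judged by how far the bond changes have come at the transition state, 47% on average (under 40% early, over 60% late), the transition state is central; the per cent of the stretch says where it lies on the way, which is another measure.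

What do S3-C7 and C7-Br4 look like at the midpoint of the stretch? 50% into the stretch of the path in which the bonds change, the electronic energy at B3LYP-D3(BJ)/ma-def2-SVP (with p functions on hydrogen) in a conductor-like polarizable continuum model of acetonitrile stands at 13.4 kcal/mol above the complex of the two partners; S3-C7 is 2.51 Å long (bond order 0.37), C7-Br4 is 2.58 Å long (0.39). At 50% of that stretch the path is not yet at its end: the energy there lies 20.7 kcal/mol above the minimum at the product end of the path. The whole step carries a reaction energy of -7.3 kcal/mol in electronic energy between the minima at the two ends of the path at B3LYP-D3(BJ)/ma-def2-SVP (with p functions on hydrogen) in a conductor-like polarizable continuum model of acetonitrile. The blind forecast that the path would run in one stage holds: along the path the bonds change in one stage.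

In what sequence do S3-C7 and C7-Br4 change? The forecast that C7-Br4 would change before S3-C7 along the path has the numbers leaning in its favour: the bond orders put C7-Br4 ahead at the midpoint of the stretch, though it does not lead by enough on every measure for a firm call.

How high, finally, is the barrier that the sulfur and C7 have to cross? The calculation gives a 21.9 kcal/mol barrier in electronic energy above the complex of the two partners at ωB97M-V/def2-TZVP//B3LYP-D3(BJ)/ma-def2-SVP (with p functions on hydrogen) in a conductor-like polarizable continuum model of acetonitrile. Beside it stands a 13.4 kcal/mol barrier in electronic energy above the complex of the two partners at B3LYP-D3(BJ)/ma-def2-SVP (with p functions on hydrogen) in a conductor-like polarizable continuum model of acetonitrile. The blind forecast of 17.0 kcal/mol for the barrier in electronic energy above the complex of the two partners at B3LYP-D3(BJ)/ma-def2-SVP (with p functions on hydrogen) in a conductor-like polarizable continuum model of acetonitrile came out 3.6 kcal/mol too high.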